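The reaction `[N-:9]=[N+:1]=[O:2].C[Si](C)(C)CC[C:3]#[CH:5]>>C[Si](C)(C)CC[c:3]1[n:9][n:1][o:2][cH:5]1` has to make O2-C5 and N9-C3, and it has to break no link between bonded atoms outright. As drawn, from left to right, this step is a 1,3-dipolar cycloaddition of nitrous oxide to an alkyne. Nitrous oxide, `[N-:9]=[N+:1]=[O:2]`, is a chain of the three atoms N9, N1 and O2 joined by two double bonds, with a formal negative charge on the terminal N9 and a formal positive charge on the central N1. The alkyne `C[Si](C)(C)CC[C:3]#[CH:5]` has its triple bond between C3 and C5 at the end of the molecule: C5 bears one hydrogen, and C3 bears a two-carbon chain that ends in a trimethylsilyl group. The oxygen end of nitrous oxide thus meets the hydrogen-bearing carbon, and the negatively charged nitrogen end meets the carbon with the chain. The product `C[Si](C)(C)CC[c:3]1[n:9][n:1][o:2][cH:5]1` holds a new ring through O2, N1, N9, C3 and C5, with no formal charge on N9 or N1. In it, O2-N1, N1-N9 and C5-C3 are ring bonds; C5 now bears O2 and its hydrogen, and C3 bears N9 and the chain. Both barriers start from the separated molecules; B3LYP-D3(BJ)/def2-SVP, gas phase, is the level of geometries, harmonic frequencies and energies alike; in this class two molecules meet at the saddle point. A barrier with zero-point energy is the electronic barrier plus the change in the energy that vibrations retain at absolute zero. +0.6 kcal/mol: that is the correction of this step, whose barrier is 23.1 kcal/mol in electronic energy and 23.7 kcal/mol with zero-point energy. In the 119 steps counted for this class the median correction is +0.6 kcal/mol, four in five from +0.5 kcal/mol to +0.7 kcal/mol; this step's correction lies inside that range. To estimate a further step of this class, add 0.6 kcal/mol to its electronic barrier and expect to be within 0.1 kcal/mol, as for at least four in five counted steps. For this step the sum is 23.7 kcal/mol, the computed barrier 23.7 kcal/mol: a gap of 0.0 kcal/mol, inside the margin.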